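Exam question: which bonds are made and broken in `CC(C)[C:2]1=[CH:1][CH2:4][S:6](=O)(=O)[CH2:8][CH:5]=[C:3]1C>>CC(C)/[C:2](=[C:3](\C)[CH:5]=[CH2:8])[CH:1]=[CH2:4].O=[S:6]=O`, and does this step go with its class?

The step drawn here, read from left to right, is a cheletropic loss of sulfur dioxide from a 2,7-dihydrothiepine 1,1-dioxide to a hexa-1,3,5-triene whose middle double bond is cis along the chain. In the triene that forms, the chain runs cis through the middle double bond, so the two other groups on that bond, one of them a methyl group, stand cis to each other; whether the bond is labelled E or Z depends only on the priority ranks of its groups.

C8-S6 and C4-S6 are the two bonds that break, and no two atoms that stand apart on the left become joined on the right. C1-C4 rises to a double bond, as do C8-C5 and C3-C2. C2-C1 drops to a single bond, and so does C5-C3.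

The left side holds one molecule, a seven-membered ring closed through S6. S6 carries two doubly bonded oxygen atoms and links the methylene carbons C4 and C8. Within the ring, C2 bears an isopropyl group and C3 a methyl group, and C1 and C5 each carry one hydrogen.

The right side holds two molecules. One is sulfur dioxide, made of S6 and its two oxygen atoms. The other is an open chain of six carbons, running C4, C1, C2, C3, C5, C8, with a methylene group at each end. In this chain, the isopropyl carbon C2 and the methyl-bearing C3 form the middle double bond.

The geometries come from B3LYP-D3(BJ)/def2-SVP and stay the same at both levels; the energies are electronic, in the gas phase; reaction energies are differences between the separate, relaxed molecules of the two sides. This step's reaction energy reads 20.2 kcal/mol at B3LYP-D3(BJ)/def2-SVP and 27.4 kcal/mol at ωB97M-V/def2-TZVP; the shift is +7.2 kcal/mol. For this class (137 counted steps), the median shift is +7.2 kcal/mol and eight of ten fall between +5.3 kcal/mol and +8.6 kcal/mol; among those counted, this step lies inside that span. For a further step in this class, the class's rule gives its reaction energy at ωB97M-V/def2-TZVP as the one at B3LYP-D3(BJ)/def2-SVP plus 7.2 kcal/mol, allowing 1.9 kcal/mol, that span's farthest reach from its median; what the margin covers is the shift's spread among the counted steps, not the error of either level. Worked on this step, 20.2 kcal/mol plus 7.2 kcal/mol makes 27.4 kcal/mol: the value at ωB97M-V/def2-TZVP, to the tenth.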